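Bonds to track in `CC(C)(C)[C@H:4]1[CH2:9][CH2:8][C:3]1=O>>CC(C)(C)[CH:4]=[CH2:9].O=[C:3]=[CH2:8]`: C8-C9 breaks, C4-C3 breaks, C8-C3 rises to a double bond, and C9-C4 rises to a double bond. So two bonds break, and no new bond links atoms that were unbonded in the reactant. Both double bonds grow out of connections that the ring already has.

Now the reactant, `CC(C)(C)[C@H:4]1[CH2:9][CH2:8][C:3]1=O`, atom by atom. It is a cyclobutanone: a four-membered ring, walked as C3, C4, C9, C8 and back to C3. C3 is the carbonyl carbon. C4 is its neighbour on one side and carries the tert-butyl group and one hydrogen, which makes it the stereocentre. C8 is the neighbour on the other side, a methylene, and C9 is the methylene between C8 and C4.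

The two breaking bonds, C8-C9 and C4-C3, share no atom, so cutting both divides the ring into two fragments of two carbons each. One is C3 with C8, and it keeps the oxygen. That fragment is ketene, `[CH2:8]=[C:3]=O`, with C8 as its methylene end. The other is C4 with C9, and it keeps the tert-butyl group. That fragment is the alkene `[CH2:9]=[CH:4]C(C)(C)C`, with C9 as its methylene end and C4 no longer a stereocentre.

Bookkeeping: one molecule goes in and two come out, no atom bears a formal charge on either side, and no hydrogen changes its carbon. The carbon-oxygen double bond is drawn the same on both sides. Read backward, the step joins ketene and the alkene into the ring, with the carbon bearing the tert-butyl group attached to the carbonyl carbon.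

How high is the saddle point between the ring and the two products? No structure was relaxed in a solvent: each number there rests on single points at the gas-phase geometries and is set against the gas phase; energies are electronic, at B3LYP-D3(BJ)/def2-SVP, the barrier counted from the minimum at the reactant end of the path; 0.5 kcal/mol or less counts as about the same. The calculation finds a barrier of 53.7 kcal/mol in the gas phase for splitting the ring. For acetonitrile, the conductor-like model lowers the barrier by 1.9 kcal/mol; SMD lowers it by 0.7 kcal/mol. For toluene, the conductor-like model lowers the barrier by 0.9 kcal/mol; SMD raises it by 0.6 kcal/mol. Acetonitrile leaves the barrier 1.0 kcal/mol below where toluene leaves it, both in the conductor-like model. The charges are IAO charges. The labelled atoms are the four ring carbons C3, C4, C8 and C9 as drawn, where C8-C9 and C4-C3 break while C8-C3 and C9-C4 rise to double bonds. At the transition state the labelled atoms bear about as much charge, signs aside, as at the reactant end of the path. Take 100 steps computed alike whose labelled atoms bear about as much charge, signs aside, at the transition state: acetonitrile in the conductor-like model lowers the barrier in 51 of them, leaves it about the same in 33 and raises it in 16; this step is among the 51 with the lower barrier; in SMD acetonitrile lowers this step's barrier.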